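Problem. Take the rearrangement `[H]/N=[CH:4]\[C@@H:1](C)/[C:2](N)=[CH:6]\O>>[H]/N=[CH:4]\[C@H:6](O)/[C:2](N)=[CH:1]\C`, in which one molecule gives one molecule. What follows is electronic energy at B3LYP-D3/TZVP in the gas phase wherever nothing else is named, with each barrier counted from the reactant as the data set optimised it on its own. The energies are the RGD1 data set's own, at B3LYP-D3/TZVP; the set assigned the saddle point to this reaction with a trained classifier and reports no path followed from it at a DFT level; bond orders and charges are ours, at B3LYP-D3(BJ)/def2-SVP on the data set's geometries. How high is the barrier, and is the transition state early, central or late?

Solution. Read the structures side by side. In the reactant C4, the imine carbon, is bonded to C1, the stereocentre that carries the methyl group. C1 is bonded to C2, which carries the amino group, and C2 is double-bonded to C6, the carbon with the hydroxyl group. In the product C4 is bonded to C6, which is now the stereocentre, and the double bond lies between C2 and C1. So the imine group changes its partner across a three-carbon unit. C6-C4 forms and C1-C4 breaks. C1-C2 rises to a double bond and C2-C6 drops to a single bond. The reacting atoms C4, C1, C2 and C6 make a ring of four atoms at the saddle point.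

Questions to settle: how is C4 held between its two partners at the saddle point, what has become of the three-carbon unit there, and what does all this cost?

Note on definitions: bond orders are Wiberg bond orders in the IAO basis and charges are IAO charges, at B3LYP-D3(BJ)/def2-SVP on the data set's geometries. For the distances of C4, the calculation gives 2.01 Å for C6-C4 and 2.02 Å for C1-C4 at the transition state. For how tightly C4 is held, it gives C6-C4 with a bond order of 0.41 and C1-C4 with a bond order of 0.43. Within the three-carbon unit the calculation puts C1-C2 with a bond order of 1.18 and C2-C6 with a bond order of 1.15.

How far has each bond come? By the calculation, C6-C4 stands at 42% of its change in bond order, and C1-C4 stands at 57% of its change in bond order. On the pair: the two forming and breaking bonds have made 49% of their change in bond order on average. For the position asked about, the calculation's finding is that this is a central transition state.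

How high is the climb? The calculation gives a 67.9 kcal/mol barrier in electronic energy at B3LYP-D3/TZVP in the gas phase (above the reactant as the data set optimised it on its own). What separates the two sides in energy? It gives a reaction energy of -4.8 kcal/mol in electronic energy at B3LYP-D3/TZVP in the gas phase (between the molecules of the two sides, each as the data set optimised it on its own). For the way back it gives a reverse barrier of 72.7 kcal/mol in electronic energy at B3LYP-D3/TZVP in the gas phase (above the product as the data set optimised it on its own).

The answer: a barrier of 67.9 kcal/mol in electronic energy at B3LYP-D3/TZVP in the gas phase (above the reactant as the data set optimised it on its own); a central transition state.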